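What happens in this step, `Clc1ccc(-[c:1]2nc[cH:7][n:6][n:4]2)cc1.c1csc([C:5]#[CH:8])c1>>Clc1ccc(-[c:1]2nc[cH:7][cH:8][c:5]2-c2cccs2)cc1.[N:6]#[N:4]`, and what does its barrier tell me about a next step of the same kind?

Start with the groups on the reacting atoms. `Clc1ccc(-[c:1]2nc[cH:7][n:6][n:4]2)cc1` is a triazine, a six-membered ring with three nitrogen atoms, and a para-chlorophenyl group sits on C1. C1 stands between N4 and the unlabelled ring nitrogen. N4 is bonded to N6, and N6 to C7. C7 bears one hydrogen, and its other ring neighbour is an unlabelled ring carbon with a hydrogen of its own. `[CH:8]#[C:5]c1cccs1` is a terminal alkyne, with a triple bond between C5 and C8. C5 carries a thiophene ring, joined through the carbon next to the sulfur, and C8 carries one hydrogen.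

As drawn, from left to right, this step is a Diels-Alder reaction of a triazine or pyridazine with an alkyne in which dinitrogen leaves in the same kinetic step. From the saddle point the path followed at this level leads down to the aromatic ring and dinitrogen and passes the bicyclic adduct's geometry without stopping at a minimum.

Now take the bonds as drawn. Two bonds form, C1-C5 and C7-C8. The thiophene-bearing end of the alkyne, C5, joins the aryl-bearing C1, and the hydrogen-bearing end, C8, joins C7, which bears a hydrogen as well. Two bonds break, C1-N4 and N6-C7. These two breaks free N4 and N6 from the ring, and, still bonded to each other, they depart as `N#N`. What is new in `Clc1ccc(-[c:1]2nc[cH:7][cH:8][c:5]2-c2cccs2)cc1` is a pyridine ring, in which C1 with its para-chlorophenyl group is bonded to C5 with its thiophene ring, and C7 is bonded to C8, each of these two bearing one hydrogen.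

Electronic energies in the gas phase, barriers from the separated molecules; both levels on geometries from B3LYP-D3(BJ)/def2-SVP. The barrier of this step: 12.6 kcal/mol at B3LYP-D3(BJ)/def2-SVP; 16.3 kcal/mol at B3LYP-D3(BJ)/def2-TZVP; the move, +3.7 kcal/mol. The median move among 296 steps of its class computed alike is +3.5 kcal/mol; eight of ten of those steps lie between +2.7 kcal/mol and +5.0 kcal/mol: this step lies inside that span. For a next step computed alike, put the B3LYP-D3(BJ)/def2-TZVP barrier at the B3LYP-D3(BJ)/def2-SVP barrier plus the class's median, allowance 1.5 kcal/mol: for eight of ten or more of the counted steps the allowance was enough. The bare distance between this step's two barriers is 3.7 kcal/mol; with the median added the sum reads 16.1 kcal/mol and misses by 0.2 kcal/mol: within the allowance. This step is not among the 296 steps counted.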